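Only one bond has to be made in `CC(C)[C:9](/[CH:6]=[CH:1]\[CH:2]=[CH:5]\C)=[C:7]=O>>CC(C)[C:9]1=[CH:6][CH:1]=[CH:2][C@@H:5](C)[C:7]1=O`: C7-C5. No bond has to be broken outright. C7 is the central carbon of the ketene, double-bonded to oxygen and to C9, and C9 also carries the isopropyl group. From C9 a chain runs through C6, C1 and C2 to C5, which carries the methyl group. C7 is joined to C5, so a ring closes, and the drawn product has a six-membered ring with a ketone in it. The ring runs C7, C9, C6, C1, C2, C5 and back to C7. C5 starts as an alkene carbon with a methyl group and ends as a ring carbon with a hydrogen and that methyl. C6, C1 and C2 each keep their one hydrogen on both sides.

The rest is bookkeeping on the drawings, the kind I do with a pencil on any scheme. C9-C6 rises to a double bond. C1-C2 rises to a double bond. C7-C9 drops to a single bond. C6-C1 drops to a single bond. C2-C5 drops to a single bond. The oxygen stays double-bonded to C7 on both sides.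

As drawn, from left to right, this step is a six-electron ring closure of a dienylketene to a cyclohexa-2,4-dienone.

The drawings leave open the height of the barrier and the place of the transition state, and those are what I want from a calculation before I plan around a step. For the energies, unless something else is named, an energy here is an electronic energy at B3LYP-D3(BJ)/def2-SVP in the gas phase, and a barrier is counted from the minimum at the reactant end of the path. For the bonds, the bond orders are of Wiberg's kind, in the IAO basis.

Start with the distance C7-C5. In the calculation, at 2% of the stretch of the path in which the bonds change the electronic energy at B3LYP-D3(BJ)/def2-SVP in the gas phase is 2.6 kcal/mol above the minimum at the reactant end of the path, with C7-C5 at 2.58 Å (bond order 0.07).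

Where does the transition state lie? The transition state lies at 40% of the stretch of the path in which the bonds change. How high is the barrier? The calculation gives a barrier of 5.5 kcal/mol in electronic energy above the minimum at the reactant end of the path at B3LYP-D3(BJ)/def2-SVP in the gas phase. Beside it stands a barrier of 9.2 kcal/mol in electronic energy above the minimum at the reactant end of the path at ωB97M-V/def2-TZVP//B3LYP-D3(BJ)/def2-SVP in the gas phase. How far has the bond change come at the transition state? Judged by how far the bond change has come at the transition state, 26% (under 40% early, over 60% late), the transition state is early; the per cent of the stretch says where it lies on the way, which is another measure. The path has a single stage.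

Where on the path is C7-C5 half changed? C7-C5 is half changed at 56% of the stretch of the path in which the bonds change.

The next place to look is C7-C5 in the new ring. At 74% of the stretch of the path in which the bonds change the electronic energy at B3LYP-D3(BJ)/def2-SVP in the gas phase is 6.5 kcal/mol below the minimum at the reactant end of the path, with C7-C5 at 1.87 Å (bond order 0.73). The point at 74% of that stretch is not the path's end: its energy stands 24.2 kcal/mol above the minimum at the product end of the path. The step has a reaction energy of -30.7 kcal/mol in electronic energy between the minima at the two ends of the path at B3LYP-D3(BJ)/def2-SVP in the gas phase.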